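What can we say about this barrier before anything is computed for this molecule? Let us start with what stands on the whiteboard. The reactant is `Cc1cc(O)oc1O`, a five-membered ring of four carbons and one oxygen. With labels it reads `C[c:2]1[c:8](O)o[c:3](O)[cH:7]1`. C8 and C3 are the two carbons next to the ring oxygen, and both carry a hydroxyl group. C2 bears the methyl group, C7 a hydrogen.

The product is `C[C:2]1=[CH:7][C@@:3]2(O)O[C@:8]21O`. Here C8-C3 forms, a new bond across the ring between the two carbons that flank the oxygen. C8, C3 and that oxygen now make a three-membered ring, and C8, C2, C7 and C3 make a four-membered one, so the product is bicyclic. Among the carbons the drawing is rearranged as well. C8-C2 drops to a single bond. C2-C7 rises to a double bond. C3-C7 drops to a single bond. One molecule goes in and one comes out.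

How high is the climb, then? We need a convention for the energies: barriers are counted from the minimum at the reactant end of the path; unless something else is named they are given in electronic energy, in the gas phase, at ωB97M-V/def2-TZVP//B3LYP-D3(BJ)/def2-SVP. For this molecule the calculation finds an 87.1 kcal/mol barrier in electronic energy above the minimum at the reactant end of the path at ωB97M-V/def2-TZVP//B3LYP-D3(BJ)/def2-SVP in the gas phase. On the other side of the saddle point lies the bicyclic product, with a reaction energy of 60.1 kcal/mol in electronic energy between the minima at the two ends of the path at ωB97M-V/def2-TZVP//B3LYP-D3(BJ)/def2-SVP in the gas phase. As for where the saddle point lies on the path, this is a central transition state.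

Now we step back and ask what we had in hand beforehand. What makes a set of relatives for this step, and over which reactions are its numbers counted?

What makes these reactions one class: C8-C3 forms, and C8-C2 and C2-C7 and C3-C7 change their bond order; one reactant molecule; the RGD1 data set, computed anew at B3LYP-D3(BJ)/def2-SVP. Nothing else is shared by rule. The numbers of the class are counted over the 39 reactions of this class from the RGD1 data set that we have computed anew, each with a path of our own that joins its two ends.

The anchor we take from this set is a median barrier of the class of 86.2 kcal/mol in electronic energy above the minimum at the reactant end of the path. How wide is the spread around it? At one end we find a 10th-percentile barrier of the class of 75.5 kcal/mol. At the other end stands a 90th-percentile barrier of the class of 91.3 kcal/mol.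

How does the card speak for our molecule when our molecule is taken out of the count? The answer comes in one clause: the class card's estimate of 86.1 kcal/mol for the barrier in electronic energy above the minimum at the reactant end of the path at ωB97M-V/def2-TZVP//B3LYP-D3(BJ)/def2-SVP in the gas phase, made without this reaction, came out 1.0 kcal/mol too low. How well does the card do in its own test? That test yields a mean absolute error of 5.7 kcal/mol for the card's own estimate of the barrier in electronic energy (the median of the other members), each member left out in turn.

We finish with the geometry of the closing bond. What length does the set show for it at the saddle points? We read a median C8-C3 length of 1.86 Å at the transition states of the class, bracketed by a 10th-percentile C8-C3 length of 1.82 Å and a 90th-percentile C8-C3 length of 1.94 Å. The optimised saddle point of our own reaction has C8-C3 at 1.82 Å at the transition state. Set beside that, the class card's estimate of 1.86 Å for C8-C3 at the transition state, made without this reaction, came out 0.04 Å too long.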